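`C/[N+:9]([CH2-:6])=[CH:7]/[C:3](C)=[O:5].CO[C:2]#[CH:4]>>CO[C:2]1=[CH:4][CH2:6][N:9](C)[C@H:7]1[C:3](C)=[O:5]`

`C/[N+:9]([CH2-:6])=[CH:7]/[C:3](C)=[O:5].CC[C:2]#[CH:4]>>CC[C:2]1=[CH:4][CH2:6][N:9](C)[C@@H:7]1[C:3](C)=[O:5]`

The two reactions drawn here belong to one class: read from left to right, each is a 1,3-dipolar cycloaddition of an azomethine ylide to an alkyne.

In both the methoxy member and the ethyl member the azomethine ylide is one and the same molecule: N9 carries a methyl group, a positive formal charge and a double bond to C7, and its other neighbour is the methylene carbon C6, drawn with a negative formal charge. C7 bears one hydrogen and an acetyl group, whose carbonyl carbon is C3 and whose oxygen is O5. The alkyne partner has a terminal carbon, C4, bearing hydrogen and triply bonded to C2. Two new bonds form in each reaction, C7-C2 and C6-C4, and no bond breaks as drawn; C2-C4 is a triple bond in the alkyne and a double bond in the product, and C7-N9 is a double bond in the ylide and a single bond in the product. The one group that is changed stands on C2, an atom that gains a bond: the methoxy member has a methoxy group there, joined through its oxygen, and the ethyl member has an ethyl group, joined through carbon. Each product is a five-membered ring of four carbons and one nitrogen, with one carbon-carbon double bond in the ring. In each, the acetyl group remains on C7 and the methyl group on N9.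

Every barrier below is computed at B3LYP-D3(BJ)/def2-SVP in the gas phase; the two barriers have the same kind of zero: the separated molecules; each structure is optimised at B3LYP-D3(BJ)/def2-SVP, and the harmonic frequencies are computed on it at the same level; a gap is called only where it is larger than 1.0 kcal/mol; for the free energies every molecule counts as an ideal gas at 1 atm and 298.15 K; from two separated molecules a barrier in free energy also counts the free motion that is lost when the two move as one at the saddle point, which the electronic energy leaves out.

In electronic energy one finds a barrier of 2.0 kcal/mol for the methoxy member and of 3.6 kcal/mol for the ethyl member; between the two lies a gap of 1.6 kcal/mol, the methoxy member being the lower.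

In free energy the calculation gives 15.2 kcal/mol for the methoxy member and 17.1 kcal/mol for the ethyl member: the two lie 1.9 kcal/mol apart, and the methoxy member has the lower barrier.

From electronic energy to free energy the methoxy member's barrier moves by +13.2 kcal/mol and the ethyl member's by +13.5 kcal/mol; the ethyl member's barrier less the methoxy member's makes a gap of +1.6 kcal/mol before the change and of +1.9 kcal/mol after, a move of 0.3 kcal/mol.

For the 32 pairs counted in this class, which 41 reactions make up, the sizes of the moves have these medians: 13.5 kcal/mol for a barrier, 0.5 kcal/mol for a gap; for eight of ten gaps the move is 1.2 kcal/mol or less; of the 16 pairs whose gap is called in electronic energy, the order in free energy is the same in 14, the reverse in none and too close to call in 2; this pair is among those counted.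

For a further pair of this class, the gap in free energy is usually found within 1.2 kcal/mol of the gap in electronic energy; a barrier by itself moves by 13.5 kcal/mol in the median, at least twice as far as a gap (0.5 kcal/mol); these numbers are on the change of the kind of energy alone, not on how true the harmonic treatment is.

Here the gap moves by 0.3 kcal/mol, which is within the allowance of 1.2 kcal/mol; and the order stands: the lower barrier is the methoxy member's in electronic energy and in free energy.

How often such an estimate holds was counted on some computed cases of the class; for further cases it may hold less often.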